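What is the barrier for this step, and what does each level of theory give for it on the same structures?

Let us start patiently from the drawing: `CO[C@@H]1[C@@H]([N+](=O)[O-])[C@H:8]2[CH:4]=[CH:5][C@@H:2]1[C:6](=O)[O:7]2>>O=[C:6]=[O:7].CO[C@@H]1[C@@H]([N+](=O)[O-])[CH:8]=[CH:4][CH:5]=[CH:2]1`. On the left, C6 carries a carbonyl oxygen and is joined to both C2 and O7, and O7 is joined to C8. The ring carbon next to C2 bears the methoxy group, and the ring carbon next to C8 bears the nitro group. Those two substituted carbons are bonded to each other. Together with C2, C5, C4 and C8 they make a six-membered ring, and C6 and O7 bridge it between C2 and C8.

Now read off what has to change. C2-C6 breaks and C8-O7 breaks, and C6 leaves with both its oxygens as carbon dioxide, O7-C6 gaining double-bond character. In the ring left behind, C5-C4 drops to a single bond, while C2-C5 and C4-C8 rise to double bonds. The methoxy and nitro groups stay on their carbons.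

As drawn, from left to right, this step is a retro-Diels-Alder loss of carbon dioxide from the bicyclic adduct of a 2-pyrone and an alkene.

The saddle point and the minima on both sides were optimised at B3LYP-D3(BJ)/def2-SVP, and every other level here is a single point on those geometries. How high is the barrier on that footing? What reaction energy goes with it? What do the other levels give, and what does the dispersion term do to the barrier?

From here on, read every energy as electronic energy at B3LYP-D3(BJ)/def2-SVP in the gas phase unless the sentence names something else, and every barrier as measured from the reactant at its lowest located minimum. The calculation gives a barrier of 32.2 kcal/mol at B3LYP-D3(BJ)/def2-SVP in the gas phase, in electronic energy, above the reactant at its lowest located minimum. The two sides of the step come out with a -3.0 kcal/mol reaction energy at B3LYP-D3(BJ)/def2-SVP in the gas phase, in electronic energy, between the separate, relaxed molecules of the two sides.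

The next level leaves out the dispersion term: B3LYP/def2-SVP. This single point brings a barrier of 32.5 kcal/mol at B3LYP/def2-SVP//B3LYP-D3(BJ)/def2-SVP in the gas phase, in electronic energy, above the reactant at its lowest located minimum. Beside it stands a -9.4 kcal/mol reaction energy at B3LYP/def2-SVP//B3LYP-D3(BJ)/def2-SVP in the gas phase, in electronic energy, between the separate, relaxed molecules of the two sides. At B3LYP-D3(BJ)/def2-SVP, in electronic energy, the D3(BJ) dispersion term moves the barrier, counted from the reactant at its lowest located minimum, by 0.3 kcal/mol, which counts as about the same.

Then comes a second functional, PBE0-D3(BJ)/def2-SVP. On the same structures we now have a barrier of 37.4 kcal/mol at PBE0-D3(BJ)/def2-SVP//B3LYP-D3(BJ)/def2-SVP in the gas phase, in electronic energy, above the reactant at its lowest located minimum. For the two sides, this single point brings a 4.4 kcal/mol reaction energy at PBE0-D3(BJ)/def2-SVP//B3LYP-D3(BJ)/def2-SVP in the gas phase, in electronic energy, between the separate, relaxed molecules of the two sides. Set against B3LYP-D3(BJ)/def2-SVP, PBE0-D3(BJ)/def2-SVP//B3LYP-D3(BJ)/def2-SVP raises the barrier, counted from the reactant at its lowest located minimum, by 5.2 kcal/mol, both in electronic energy in the gas phase.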